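In `Cl[c:8]1[cH:7][cH:6][cH:4]o1` the five-membered ring carries a chlorine atom on C8, which is joined to the ring oxygen and to C7; the other neighbour of the oxygen is C4, and C6 lies between C4 and C7. In `C=CC(=O)[CH:2]=[CH2:9]` the carbonyl carbon is bonded to C2, whose partner C9 is a terminal methylene end, and a second vinyl group hangs on the far side of the carbonyl. On the way to `C=CC(=O)[C@@H:2]1[CH2:9][C@H:4]2[CH:6]=[CH:7][C@:8]1(Cl)O2` C8-C2 forms and C4-C9 forms. C8-C7 drops to a single bond, C6-C4 drops to a single bond, C2-C9 drops to a single bond, and C7-C6 rises to a double bond. The reacting atoms make a ring of six at the transition state, which is exo with the enone s-cis.

The forecaster reasoned that the carbonyl next to the reacting vinyl group should make this alkene a willing partner. The chlorine was thought to help the ring carbons only weakly. The forecaster argued that the ring would have to give up its cyclic stabilisation, and it reasoned that this should set the barrier above that of an open-chain diene. For the reaction energy the forecaster thought that two new single bonds would outweigh two lost double bonds, but it reasoned that the lost stabilisation and the bridged skeleton would take back part of the gain.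

For the energies, the level is ωB97M-V/def2-TZVP//B3LYP-D3(BJ)/def2-SVP in the gas phase and the energies are given in electronic energy, unless something else is named; a barrier is counted from the separated molecules. The saddle point stands at a barrier in electronic energy above the separated molecules at ωB97M-V/def2-TZVP//B3LYP-D3(BJ)/def2-SVP in the gas phase that comes to 17.8 kcal/mol. On this height, the blind forecast of 21.0 kcal/mol for the barrier in electronic energy above the separated molecules at ωB97M-V/def2-TZVP//B3LYP-D3(BJ)/def2-SVP in the gas phase lies 3.2 kcal/mol over the calculated value. The blind forecast of -13.0 kcal/mol for the reaction energy in electronic energy between the separate, relaxed molecules of the two sides at ωB97M-V/def2-TZVP//B3LYP-D3(BJ)/def2-SVP in the gas phase lies 4.1 kcal/mol over the calculated value.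

The same saddle point can be quoted in other kinds of energy. Zero-point energy is the vibrational energy that a molecule keeps even in its lowest vibrational state. As the next kind in line, going from electronic energy to electronic energy with zero-point energy at B3LYP-D3(BJ)/def2-SVP in the gas phase raises the barrier, counted from the separated molecules, by 1.3 kcal/mol. With the thermal terms included, going from electronic energy to enthalpy at B3LYP-D3(BJ)/def2-SVP in the gas phase moves the barrier, counted from the separated molecules, by 0.7 kcal/mol, which counts as about the same. For the free energy, going from electronic energy to free energy (harmonic, 1 atm) at B3LYP-D3(BJ)/def2-SVP in the gas phase raises the barrier, counted from the separated molecules, by 14.2 kcal/mol. When the low modes are treated separately, the calculation arrives at a barrier in free energy (low modes after Grimme, 1 atm) above the separated molecules at ωB97M-V/def2-TZVP//B3LYP-D3(BJ)/def2-SVP in the gas phase that comes to 32.5 kcal/mol. Changing the standard state of the harmonic value leads to a barrier in free energy (harmonic, 1 M) above the separated molecules at ωB97M-V/def2-TZVP//B3LYP-D3(BJ)/def2-SVP in the gas phase that comes to 30.0 kcal/mol.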